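Which bonds have to be made and broken in `C[Si](C)(C)[C:3]1=[CH:13][CH2:12][CH2:8][CH:9]=[CH:6]1.Cl[C:4]#[CH:7]>>C[Si](C)(C)[c:3]1[cH:13][cH:12][cH:8][cH:9][cH:6]1.Cl[CH:4]=[CH2:7]`? H12-C12 breaks and C8-H8 breaks, on neighbouring ring carbons of the six-membered ring, the one pair that carries the moving hydrogens. H12-C7 forms and H8-C4 forms, at the two carbons of the triple bond. C12-C8 gains double-bond character as the ring gives up its hydrogens and becomes aromatic, and C4-C7 drops from a triple to a double bond.

The step drawn here, read from left to right, is a transfer of two hydrogens from a cyclohexadiene to an alkyne, drawn as one step.

A sceptic wants three things settled before accepting any figure for the climb. How high is the saddle point? In which kind of energy is that height stated? From which starting point is it counted?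

A number needs a convention: what follows is electronic energy at ωB97M-V/def2-TZVP on geometries from B3LYP-D3(BJ)/def2-SVP in the gas phase, with each barrier counted from the separated molecules, wherever nothing else is named. On that footing the step has a barrier that comes to 32.6 kcal/mol above the separated molecules, in electronic energy at ωB97M-V/def2-TZVP//B3LYP-D3(BJ)/def2-SVP in the gas phase.

Is bare electronic energy enough? Vibrations at their zero point are the next thing to ask about, and with them the step has a barrier that comes to 29.8 kcal/mol above the separated molecules, in electronic energy with zero-point energy at ωB97M-V/def2-TZVP//B3LYP-D3(BJ)/def2-SVP in the gas phase.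

The enthalpy of activation is the heat that must be put in at constant pressure to take the reactants to the transition state. Here the step has a barrier that comes to 29.3 kcal/mol above the separated molecules, in enthalpy at ωB97M-V/def2-TZVP//B3LYP-D3(BJ)/def2-SVP in the gas phase.

What of free energy? The harmonic treatment brings a barrier that comes to 40.3 kcal/mol above the separated molecules, in free energy (harmonic, 1 atm) at ωB97M-V/def2-TZVP//B3LYP-D3(BJ)/def2-SVP in the gas phase. Another treatment of the low modes brings a barrier that comes to 41.2 kcal/mol above the separated molecules, in free energy (low modes after Grimme, 1 atm) at ωB97M-V/def2-TZVP//B3LYP-D3(BJ)/def2-SVP in the gas phase. What does the standard state do to these two? The harmonic treatment now has a barrier that comes to 38.4 kcal/mol above the separated molecules, in free energy (harmonic, 1 M) at ωB97M-V/def2-TZVP//B3LYP-D3(BJ)/def2-SVP in the gas phase. The low-mode treatment now has a barrier that comes to 39.3 kcal/mol above the separated molecules, in free energy (low modes after Grimme, 1 M) at ωB97M-V/def2-TZVP//B3LYP-D3(BJ)/def2-SVP in the gas phase.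

One question remains open: where does the count begin? The two partners can meet in a complex, and that minimum is a starting point of its own. Counted from there, the step has a barrier that comes to 35.5 kcal/mol above the complex of the two partners, in electronic energy at ωB97M-V/def2-TZVP//B3LYP-D3(BJ)/def2-SVP in the gas phase. How far apart do the two zeros lie? Counted from the complex of the two partners the barrier in electronic energy at B3LYP-D3(BJ)/def2-SVP in the gas phase is 4.5 kcal/mol higher than counted from the separated molecules. Keep basis-set superposition in mind: with a double-zeta basis, partners that sit close use each other's basis functions, so the complex and the saddle point both come out a few kcal/mol too low relative to the separated molecules.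

Where does the step lead? The path has a reaction energy that comes to -64.6 kcal/mol between the minima at the two ends of the path, in electronic energy at B3LYP-D3(BJ)/def2-SVP in the gas phase. The step has a reaction energy that comes to -59.6 kcal/mol between the minima at the two ends of the path, in electronic energy at ωB97M-V/def2-TZVP//B3LYP-D3(BJ)/def2-SVP in the gas phase.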